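Start with the two molecules as drawn: `C[N:2]=[C:3]=[N:5]c1ccccn1.C[C:8](=[O:4])[OH:9]>>C/[N:2]=[C:3](/[NH:5]c1ccccn1)[O:4][C:8](C)=[O:9]`. Partner A is `C[N:2]=[C:3]=[N:5]c1ccccn1`, which bears N2, C3 and N5, and partner B is `C[C:8](=[O:4])[OH:9]`, which bears O4, C8, O9 and H9. In partner A the carbon C3 sits between two nitrogens. N2 carries a methyl group, and N5 carries a pyridine ring, attached at the ring carbon next to the ring nitrogen. In partner B, C8 carries a methyl group, a doubly bonded O4 and O9, which holds H9.

As drawn, from left to right, this step is an addition of a carboxylic acid to a carbodiimide over a ring of six, giving the O-acylisourea.

Reading the two sides against each other, N5-H9 and C3-O4 form, and O9-H9 breaks. N5-C3 drops to a single bond, C8-O9 rises to a double bond, and O4-C8 drops to a single bond. That leaves several things open. Does the hydrogen cross from O9 to N5 in the same motion that brings O4 onto C3? How far has each bond come at the saddle point? Which partner gives up electrons?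

The path runs in one stage, through a transition state with a single imaginary frequency of 528i cm-1. The optimised structure has 1.17 Å for N5-H9 and 2.06 Å for C3-O4 and 1.34 Å for O9-H9 at the transition state. Bond orders are Wiberg bond orders in the IAO basis and charges are IAO charges, at B3LYP-D3(BJ)/def2-SVP. For the hydrogen, N5-H9 stands at 60% of its change in bond order at the transition state, and O9-H9 stands at 60% of its change in bond order. Along the path N5-H9 and O9-H9 change together. On the carbon side, C3-O4 stands at 29% of its change in bond order at the transition state. Around the reacting atoms, the structure has a bond order of 1.37 for N5-C3 and a bond order of 1.43 for C8-O9. The saddle point is central. As for the electrons, partner A has given up 0.20 e of charge at the transition state, and partner B has taken up 0.20 e of charge at the transition state.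

Now the energies. The setting, unless another is named: electronic energy with zero-point energy, ωB97X-D/def2-TZVP//B3LYP-D3(BJ)/def2-SVP, the gas phase, with a barrier measured from the complex of the two partners. What does it cost to bend each partner into shape? Here the electronic distortion energy of partner A at B3LYP-D3(BJ)/def2-SVP in the gas phase, 16.1 kcal/mol, is smaller than that of partner B, 40.2 kcal/mol. Against that bill stands an electronic interaction energy of -54.1 kcal/mol between the two distorted partners at the transition state at B3LYP-D3(BJ)/def2-SVP in the gas phase.

How high is the climb? The calculation gives a barrier of 17.1 kcal/mol above the complex of the two partners, in electronic energy with zero-point energy at ωB97X-D/def2-TZVP//B3LYP-D3(BJ)/def2-SVP in the gas phase. And where does the step end? It closes with a reaction energy of 1.2 kcal/mol between the minima at the two ends of the path, in electronic energy with zero-point energy at ωB97X-D/def2-TZVP//B3LYP-D3(BJ)/def2-SVP in the gas phase.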